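The forecaster could see the structures, the bonds that change, the level and the medium; it could see no number of the calculation. The reaction as drawn is `[Cl:2][C:1][Cl:4].C[C:5]#[C:8]C1OCCO1>>C[C:5]1=[C:8](C2OCCO2)[C@:1]1([Cl:2])[Cl:4]`. As drawn, from left to right, this step is an addition of a singlet carbene to an alkyne (a cyclopropene forms). Partner A is `[Cl:2][C:1][Cl:4]`, which bears C1, Cl2 and Cl4, and partner B is `C[C:5]#[C:8]C1OCCO1`, which bears C5 and C8.

In partner A, C1 carries Cl2 and Cl4. In partner B, C5 bears a methyl group, and C8 bears a dioxolane ring through its acetal carbon. C1-C5 and C1-C8 form, so C1 ends up bonded to both ends of the triple bond. The product is drawn with a three-membered ring that holds one double bond. The triple bond C5-C8 is drawn as that double bond.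

The forecaster pictured C1 approaching the triple bond side-on. It judged partner A to be a strongly electrophilic carbene, and it reasoned that such an addition should have a low barrier and an early transition state. It argued that a triple bond should be somewhat less reactive toward carbenes than a double bond, and it expected a barrier clearly above zero. It expected the two new bonds to develop unevenly, since the two ends of the triple bond would respond differently to the carbene. The forecaster reasoned that the methyl group on C5 should donate density. It reasoned that the two oxygens beside C8 should withdraw density from the triple bond. It concluded that the electrophilic carbon should bond preferentially to the carbon richer in density. It concluded that C1-C5 should be the shorter forming bond and that C1-C8 should be the longer one. It judged that a low barrier and long forming bonds should place the transition state early along the path.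

How high the step stands is the first matter to settle. Unless something else is named, an energy here is an electronic energy at ωB97X-D/def2-TZVP on geometries from B3LYP-D3(BJ)/def2-SVP in the gas phase, and a barrier is counted from the complex of the two partners. The calculation gives a 4.5 kcal/mol barrier in electronic energy above the complex of the two partners at ωB97X-D/def2-TZVP//B3LYP-D3(BJ)/def2-SVP in the gas phase. The blind forecast of 8.0 kcal/mol for the barrier in electronic energy above the complex of the two partners at ωB97X-D/def2-TZVP//B3LYP-D3(BJ)/def2-SVP in the gas phase came out 3.5 kcal/mol too high.

The saddle point behind that number has a single imaginary frequency of 238i cm-1. Of the stretching of the two forming bonds in the imaginary mode, C1-C5 makes up 81%. The path runs in one stage.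

The geometry of the saddle point comes next. The optimised structure has C1-C5 measuring 2.20 Å at the transition state. The forecast of 2.20 Å for C1-C5 came out exactly right, which counts as a hit. For the bond to C8, the same structure has C1-C8 measuring 2.58 Å. The forecast of 2.50 Å for C1-C8 came out 0.08 Å too short, which counts as a hit. The finished ring has C1-C5 measuring 1.46 Å at the product end of the path and C1-C8 measuring 1.45 Å. Between the ends of the path, the computed profile shows a reaction energy of -67.1 kcal/mol in electronic energy between the minima at the two ends of the path at ωB97X-D/def2-TZVP//B3LYP-D3(BJ)/def2-SVP in the gas phase.

What do the two partners bring to the encounter? Their separate frontier orbitals include the HOMO of partner B at -6.9 eV at B3LYP-D3(BJ)/def2-SVP and the LUMO of partner A at -3.4 eV at B3LYP-D3(BJ)/def2-SVP. The gap from the HOMO of partner B to the LUMO of partner A at B3LYP-D3(BJ)/def2-SVP, 3.6 eV, is smaller than the gap from the HOMO of partner A to the LUMO of partner B at B3LYP-D3(BJ)/def2-SVP, 7.9 eV. By bond order is meant the Wiberg bond order in the IAO basis, by charge the IAO charge, at B3LYP-D3(BJ)/def2-SVP. On that scheme, partner B has given up 0.16 e of charge at the transition state, and partner A has taken up 0.16 e of charge at the transition state.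

The energetic cost of reshaping each partner can be stated as well. The electronic distortion energy of partner B at B3LYP-D3(BJ)/def2-SVP in the gas phase, 2.5 kcal/mol, is larger than that of partner A, 0.5 kcal/mol. Set beside these stands an electronic interaction energy of -7.9 kcal/mol between the two distorted partners at the transition state at B3LYP-D3(BJ)/def2-SVP in the gas phase.

How far have the bonds come at the saddle point? The forming bonds show a C1-C5 bond order of 0.25 at the transition state and a C1-C8 bond order of 0.22. The bonds present from the start stand at a C5-C8 bond order of 2.51, a Cl2-C1 bond order of 1.20 and a C1-Cl4 bond order of 1.19. In terms of progress, C1-C5 stands at 22% of its change in bond order, and C1-C8 stands at 18% of its change in bond order. The two forming bonds have made 20% of their change in bond order on average. The pair has a synchronicity of 0.91 at the transition state. At the transition state, C1-C5 and C1-C8 are about equally far along. The blind forecast that the transition state would be early holds: this is an early transition state.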